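`C[O:2][C:1]CC(F)F.C[SiH:8](C)C`

Take the groups at the reacting atoms as you read them in this reaction: a methoxy group on C1, a methylene next to C1 that leads on to a carbon with two fluorines, and three methyl groups on Si8: `C[O:2][C:1]CC(F)F.C[SiH:8](C)C>>C[O:2][C@H:1](CC(F)F)[Si:8](C)(C)C`. As drawn, from left to right, this step is an insertion of a singlet carbene into the Si-H bond of a hydrosilane. What are the molecules on the left? The carbene is `C[O:2][C:1]CC(F)F`, and its carbene carbon, C1, is drawn with two bonds and no hydrogen. The hydrosilane is `C[SiH:8](C)C`, trimethylsilane, and its one hydrogen, H8, sits on Si8. And on the right? One molecule stands there, `C[O:2][C@H:1](CC(F)F)[Si:8](C)(C)C`, with every atom of the two molecules on the left in it and nothing split off. Which bonds are new? Two bonds form, C1-Si8 and C1-H8. Which bond is gone? One breaks, Si8-H8. Now look at C1 on the product side: you count four bonds at it and four different groups. That carbon is a stereocentre, and the drawing gives it one definite configuration. What about Si8? You count four bonds there on both sides, the bond to C1 standing in the place of the bond to H8. Neither side carries a formal charge. For both reaction energies the reactant side's energy is taken off the product side's: a difference between the separate, relaxed molecules of the two sides; the level is B3LYP-D3(BJ)/def2-SVP in the gas phase, for geometries and harmonic frequencies too; in this class two molecules become one. The correction of this step is +4.7 kcal/mol: its reaction energy is -71.6 kcal/mol in electronic energy and -66.9 kcal/mol with zero-point energy. Zero-point energy is what vibrations hold even at absolute zero; two molecules end as one, so free motion has turned into further vibrations, and the product side holds more zero-point energy. Over all 22,029 computed steps in which two molecules become one, whatever their class, none larger than 28 non-hydrogen atoms, around a median of +4.5 kcal/mol, four in five of the corrections lie from +3.4 kcal/mol to +5.6 kcal/mol; so a step of no known class is estimated by its electronic reaction energy plus 4.5 kcal/mol, with 1.1 kcal/mol as the margin. That margin comes from the classes counted, most of them cycloadditions, and holds less often outside them. In this one class 39 steps are counted: median correction +5.0 kcal/mol, four fifths of them between +4.4 kcal/mol and +5.6 kcal/mol; this step's own correction lies inside that range. The reaction energy with zero-point energy of a further step of this class is estimated by its electronic reaction energy plus 5.0 kcal/mol, the margin being 0.6 kcal/mol, as far as that range reaches from the median; both margins are on the correction between the two kinds of energy, neither on the level's own error. This step by the coarser rule: -67.1 kcal/mol, against -66.9 kcal/mol from the calculation, a gap of 0.2 kcal/mol, inside that rule's margin of 1.1 kcal/mol. By the class's median, -71.6 kcal/mol plus 5.0 kcal/mol, the estimate for this step is -66.6 kcal/mol: a gap of 0.3 kcal/mol to the computed -66.9 kcal/mol, inside the class's margin of 0.6 kcal/mol; the nearer estimate is the coarser one.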